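In the diene `C/[CH:3]=[CH:6]/[CH:7]=[CH:1]/Cl` a chlorine atom sits on C1 and a methyl group on C3, the two ends of the four-carbon chain C3, C6, C7, C1. In the second molecule, `O=C[CH:4]=[CH2:9]`, the aldehyde group is attached to C4, while C9 is a plain methylene end.

Which bonds have to change to reach `C[C@H:3]1[CH:6]=[CH:7][C@@H:1](Cl)[C@@H:4](C=O)[CH2:9]1`? Two bonds form, C3-C9 and C1-C4, so a six-membered carbon ring closes in the drawn product. C6-C7 rises to a double bond. C3-C6 drops to a single bond, C7-C1 drops to a single bond, and C9-C4 drops to a single bond. The chlorine on C1 and the aldehyde group on C4 end up on neighbouring ring carbons, and the methyl group on C3 stands next to the methylene carbon C9.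

What does the saddle point look like? The reacting atoms form a ring of six atoms there; the approach is endo and the diene is s-cis.

How high is the barrier, and how does its value depend on the level at which the energy is evaluated? A convention comes before any energy: the level is B3LYP-D3(BJ)/def2-SVP in the gas phase and the energies are given in electronic energy, unless something else is named; a barrier is counted from the separated molecules. The saddle point and the minima on both sides were optimised there, and each other level is a single point on those structures.

For the barriers themselves, with the saddle point and the minima on both sides kept as optimised at B3LYP-D3(BJ)/def2-SVP, the barrier in electronic energy above the separated molecules in the gas phase comes to 9.6 kcal/mol at B3LYP-D3(BJ)/def2-SVP, 7.7 kcal/mol at PBE0-D3(BJ)/def2-SVP and 13.8 kcal/mol at ωB97X-D/def2-SVP.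

What does the ring closure give back? At the geometry's own level the calculation finds a reaction energy in electronic energy between the separate, relaxed molecules of the two sides at B3LYP-D3(BJ)/def2-SVP in the gas phase that comes to -43.4 kcal/mol. The next level in the series yields a reaction energy in electronic energy between the separate, relaxed molecules of the two sides at PBE0-D3(BJ)/def2-SVP//B3LYP-D3(BJ)/def2-SVP in the gas phase that comes to -52.8 kcal/mol. The third yields a reaction energy in electronic energy between the separate, relaxed molecules of the two sides at ωB97X-D/def2-SVP//B3LYP-D3(BJ)/def2-SVP in the gas phase that comes to -50.6 kcal/mol.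

How do the barriers differ from that of the geometry's own level? Set against B3LYP-D3(BJ)/def2-SVP, PBE0-D3(BJ)/def2-SVP//B3LYP-D3(BJ)/def2-SVP lowers the barrier, counted from the separated molecules, by 1.8 kcal/mol, both in electronic energy in the gas phase. Set against B3LYP-D3(BJ)/def2-SVP, ωB97X-D/def2-SVP//B3LYP-D3(BJ)/def2-SVP raises the barrier, counted from the separated molecules, by 4.2 kcal/mol, both in electronic energy in the gas phase. Outside that comparison, ωB97M-V/def2-TZVP, which benchmarks usually find more accurate, gives this step a barrier of 16.7 kcal/mol and a reaction energy of -44.5 kcal/mol on the same geometries.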